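Student: If I take this saddle point to other levels of theory, what barrier does each of them give?

Tutor: Let us begin with the structures as drawn: `Clc1ccc([C:8]#[N+:6][N-:3][C:4]2=[C:5]([CH3:1])CCC2)cc1>>Clc1ccc(/[CH:8]=[N:6]/[N:3]=[C:4]2/CCC[C:5]2=[CH2:1])cc1`. On the left, C8 carries a chlorophenyl ring and is triple-bonded to N6, which bears a formal plus charge. N6 is joined to N3, which bears a formal minus charge. N3 is attached to C4, and C4 is double-bonded to C5; both are members of a five-membered carbon ring. C5 carries the methyl group C1, and H1 is one of the hydrogens of that methyl group. On the right, the former H1 is bonded to C8 and the formal charges are gone.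

Now read the two sides against each other. The H1-C8 bond forms and the H1-C1 bond breaks. C1-C5 rises to a double bond, which leaves C1 as a methylene end on C5. C5-C4 drops to a single bond, and C4-N3 rises to a double bond. N6-C8 is drawn triple on the left and double on the right.

As drawn, from left to right, this step is a [1,6] shift of hydrogen from a methyl group, cis to the dipole on the far carbon of the vinyl group, to the nitrile carbon of an N-vinyl nitrile imine, giving an azine.

This shift is one of two rival steps of this nitrile imine, and this calculation does not show it to beat the other, ring closure to a 4H-pyrazole.

That leaves three open questions. How high is the barrier for H1 to pass from C1 to C8? What is the reaction energy? How large is the shift at each other level, and in which direction? The saddle point and the minima on both sides were optimised at B3LYP-D3(BJ)/def2-SVP, the geometry's own level, and every other level here is a single point on those structures.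

Here the level is B3LYP-D3(BJ)/def2-SVP in the gas phase, energies are told in electronic energy and a barrier is measured from the reactant at its lowest located minimum, save where something else is named. The calculation gives the step a 25.1 kcal/mol barrier above the reactant at its lowest located minimum, in electronic energy at B3LYP-D3(BJ)/def2-SVP in the gas phase. From reactant to product, the step comes out with a -21.6 kcal/mol reaction energy between the reactant and the product, each at its lowest located minimum, in electronic energy at B3LYP-D3(BJ)/def2-SVP in the gas phase.

Next comes B3LYP-D3(BJ)/6-31G(d), which differs from the geometry's own level in its basis set alone. This single point yields a 24.0 kcal/mol barrier above the reactant at its lowest located minimum, in electronic energy at B3LYP-D3(BJ)/6-31G(d)//B3LYP-D3(BJ)/def2-SVP in the gas phase. For the whole step, the same structures yield a -24.0 kcal/mol reaction energy between the reactant and the product, each at its lowest located minimum, in electronic energy at B3LYP-D3(BJ)/6-31G(d)//B3LYP-D3(BJ)/def2-SVP in the gas phase. Set against B3LYP-D3(BJ)/def2-SVP, B3LYP-D3(BJ)/6-31G(d)//B3LYP-D3(BJ)/def2-SVP lowers the barrier, counted from the reactant at its lowest located minimum, by 1.1 kcal/mol; both barriers are in electronic energy in the gas phase.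

Keeping that basis set, turn to the functional of M06-2X/6-31G(d). Here the saddle point comes out with a 27.4 kcal/mol barrier above the reactant at its lowest located minimum, in electronic energy at M06-2X/6-31G(d)//B3LYP-D3(BJ)/def2-SVP in the gas phase. The two minima give a -25.1 kcal/mol reaction energy between the reactant and the product, each at its lowest located minimum, in electronic energy at M06-2X/6-31G(d)//B3LYP-D3(BJ)/def2-SVP in the gas phase. Set against B3LYP-D3(BJ)/def2-SVP, M06-2X/6-31G(d)//B3LYP-D3(BJ)/def2-SVP raises the barrier, counted from the reactant at its lowest located minimum, by 2.3 kcal/mol; both barriers are in electronic energy in the gas phase.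

The remaining level, PBE0-D3(BJ)/def2-TZVP, differs from the geometry's own level in functional and in basis set. Its single point on the saddle point yields a 24.7 kcal/mol barrier above the reactant at its lowest located minimum, in electronic energy at PBE0-D3(BJ)/def2-TZVP//B3LYP-D3(BJ)/def2-SVP in the gas phase. Its single points on the minima yield a -21.4 kcal/mol reaction energy between the reactant and the product, each at its lowest located minimum, in electronic energy at PBE0-D3(BJ)/def2-TZVP//B3LYP-D3(BJ)/def2-SVP in the gas phase. Set against B3LYP-D3(BJ)/def2-SVP, PBE0-D3(BJ)/def2-TZVP//B3LYP-D3(BJ)/def2-SVP moves the barrier, counted from the reactant at its lowest located minimum, by 0.4 kcal/mol: the two values count as about the same; both barriers are in electronic energy in the gas phase.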